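`CO[c:4]1c(=O)o[cH:7][cH:2][cH:5]1.CO[C:6]#[C:8]C>>CO[C@:4]12C(=O)O[C@H:7]([CH:2]=[CH:5]1)[C:6](OC)=[C:8]2C`

`O=c1o[cH:7][cH:2][cH:5][c:4]1C(F)(F)F.CO[C:6]#[C:8]C>>CO[C:6]1=[C:8](C)[C@:4]2(C(F)(F)F)C(=O)O[C@H:7]1[CH:2]=[CH:5]2`

Read from left to right, both reactions drawn here are of one class: each is a Diels-Alder reaction of a 2-pyrone with an alkyne.

The methoxy member and the trifluoromethyl member differ in one group, the substituent on C4 of the pyrone: a methoxy group in the one, a trifluoromethyl group in the other. The rest of the two drawings is identical. The pyrone is a six-membered lactone ring. C4, C5, C2 and C7 form its diene, with double bonds drawn between C4 and C5 and between C2 and C7, and the ring closes through a carbonyl carbon attached to C4 and a ring oxygen attached to C7. The partner in both reactions is one alkyne, with a methoxy group on C6 and a methyl group on C8; this methoxy group is present in both members and is distinct from the group that varies. Two bonds form, C4-C8 and C7-C6, and no bond breaks as drawn. C5-C2 rises to a double bond, C4-C5 and C2-C7 drop to single bonds, and the triple bond C8-C6 becomes a double bond. The varied group stands directly on a reacting atom: C4 gains a bond to C8 and keeps the group. Each product is a bicyclic lactone with C4 and C7 as bridgeheads, joined by three two-atom bridges: the carbonyl carbon with the ring oxygen, C5 with C2, and C8 with C6.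

Both members' barriers are counted from the separated molecules; electronic energy and the gas phase apply to every barrier here; the energies at both levels rest on the geometries optimised at B3LYP-D3(BJ)/def2-SVP; gaps of 1.0 kcal/mol or less are left uncalled.

For the methoxy member the barrier at B3LYP-D3(BJ)/def2-SVP is 14.9 kcal/mol, for the trifluoromethyl member it is 15.8 kcal/mol; the gap, 0.9 kcal/mol, is too close to call.

The methoxy member comes to a barrier of 20.6 kcal/mol at ωB97M-V/def2-TZVP, the trifluoromethyl member to one of 23.6 kcal/mol: the two lie 3.0 kcal/mol apart, and the methoxy member has the lower barrier.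

Between B3LYP-D3(BJ)/def2-SVP and ωB97M-V/def2-TZVP the two barriers move by +5.7 kcal/mol (the methoxy member) and +7.8 kcal/mol (the trifluoromethyl member); the gap, the trifluoromethyl member's barrier less the methoxy member's, goes from +0.9 kcal/mol to +3.0 kcal/mol: a move of 2.1 kcal/mol.

For the 533 pairs counted in this class, which 315 reactions make up, by size, the median move is 4.6 kcal/mol for a barrier and 0.6 kcal/mol for a gap, and eight gaps of ten move by 1.4 kcal/mol or less; of the 344 pairs whose gap is called at B3LYP-D3(BJ)/def2-SVP, the order at ωB97M-V/def2-TZVP is the same in 251, the reverse in 14 and too close to call in 79; the count takes in this pair too.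

As for a further pair of this class, the gap at B3LYP-D3(BJ)/def2-SVP stands for the gap at ωB97M-V/def2-TZVP, give or take 1.4 kcal/mol in eight cases of ten; a single barrier is another matter: its median move, 4.6 kcal/mol, is at least twice the gap's, 0.6 kcal/mol; these numbers are on the change of level alone, not on how true either level is.

Here the gap moves by 2.1 kcal/mol, which is beyond the allowance of 1.4 kcal/mol; and an order that cannot be called at B3LYP-D3(BJ)/def2-SVP is called at ωB97M-V/def2-TZVP: the lower barrier is the methoxy member's.

How often such an estimate holds was counted on some computed cases of the class; for further cases it may hold less often.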